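`C/[CH:5]=[CH:3]/[CH2:8][S:4][C:7]#[N:1]>>C[C@@H:5]([CH:3]=[CH2:8])[N:1]=[C:7]=[S:4]`

`O=[N+]([O-])c1ccc(/[CH:5]=[CH:3]/[CH2:8][S:4][C:7]#[N:1])cc1>>O=[N+]([O-])c1ccc([C@H:5]([N:1]=[C:7]=[S:4])[CH:3]=[CH2:8])cc1`

The two reactions drawn here belong to one class: read from left to right, each is a [3,3]-sigmatropic rearrangement of an allylic cyanate or thiocyanate to an isocyanate or isothiocyanate.

One change separates the two drawings: the group on C5 is methyl in the methyl member and 4-nitrophenyl in the 4-nitrophenyl member. The atom labels are the same in both, so one set of notes covers the pair. Reactant: an allylic thiocyanate. Sulfur S4 carries the cyano carbon C7, triply bonded to N1, and on its other side the methylene carbon C8. C8 is attached to C3, and C3 is double-bonded to C5, drawn trans. Read along the chain, N1, C7, S4, C8, C3 and C5 are six connected atoms. N1-C5 forms and S4-C8 breaks. In the same step, C3-C5 drops to a single bond, C8-C3 rises to a double bond, C7-S4 rises to a double bond and N1-C7 drops to a double bond.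

So the changed group sits directly on a reacting atom, the one that gains the new bond to N1. In the methyl member it is one carbon with three hydrogens. In the 4-nitrophenyl member it is a benzene ring bound to C5 through one ring carbon, with the nitro group on the opposite ring carbon, further off from the reacting atoms. Product: an isothiocyanate, with N1, C7 and S4 in a row joined by double bonds. C5 now holds one hydrogen, the changed group, N1 and a vinyl group made of C3 and C8, and it is drawn as a stereocentre.

The energies at both levels rest on the geometries optimised at B3LYP-D3(BJ)/def2-SVP; a gap is called only where it is larger than 1.0 kcal/mol; the zero of both barriers is the reactant at its lowest located minimum; every barrier below is an electronic energy in the gas phase.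

At B3LYP-D3(BJ)/def2-SVP one finds a barrier of 16.9 kcal/mol for the methyl member and of 18.8 kcal/mol for the 4-nitrophenyl member: the two lie 1.9 kcal/mol apart, and the methyl member has the lower barrier.

At ωB97M-V/def2-TZVP the barrier is 25.2 kcal/mol for the methyl member and 27.3 kcal/mol for the 4-nitrophenyl member; the methyl member's is the lower by 2.1 kcal/mol.

Set against B3LYP-D3(BJ)/def2-SVP, ωB97M-V/def2-TZVP moves the methyl member's barrier by +8.3 kcal/mol and the 4-nitrophenyl member's by +8.5 kcal/mol; the 4-nitrophenyl member's barrier less the methyl member's makes a gap of +1.9 kcal/mol before the change and of +2.1 kcal/mol after, a move of 0.2 kcal/mol.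

Over 206 counted pairs, made of 148 reactions of this class, a barrier's move has a median size of 5.0 kcal/mol, a gap's move one of 0.7 kcal/mol, and eight of ten gaps move by no more than 1.5 kcal/mol; the order that is called at B3LYP-D3(BJ)/def2-SVP, in 141 pairs, stands at ωB97M-V/def2-TZVP in 126, is turned round in none and is too close to call in 15; this pair is one of those counted.

When a further pair of the class is taken up, the gap at B3LYP-D3(BJ)/def2-SVP stands for the gap at ωB97M-V/def2-TZVP, give or take 1.5 kcal/mol in eight cases of ten; against a gap's 0.7 kcal/mol, a barrier's own median move is 5.0 kcal/mol: twice as much or more; the 1.5 kcal/mol comes from the spread of the gaps' moves and holds nothing of the error of either level.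

The gap of this pair moves by 0.2 kcal/mol, which lies within the 1.5 kcal/mol of eight in ten; the methyl member has the lower barrier at B3LYP-D3(BJ)/def2-SVP and at ωB97M-V/def2-TZVP alike: the order holds.

How often such an estimate holds was counted on some computed cases of the class; for further cases it may hold less often.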